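Given `Br[C:5]#[N+:7][O-:8]` and `C[C:3](C)=[CH:9]c1ccccc1Cl`, which alkene carbon ends up bonded to oxygen?

The labels show what is on offer. In the three-atom unit the bromine stands on C5, C5 is triply bonded to N7, and N7 is singly bonded to O8; N7 carries a formal positive charge and O8 a formal negative one. The alkene joins C3, which holds two methyl groups, to C9, which holds one hydrogen and the chlorophenyl ring. C5 and O8 are the two ends of the three-atom unit, C3 and C9 are the two ends of the double bond, and a ring closes when each end of the one finds an end of the other. That ring has five members: C3, C9, C5, N7 and O8. The two alkene carbons carry different groups, and two pairings exist.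

One pairing is the methyl-bearing carbon at oxygen path, `Br[C:5]#[N+:7][O-:8].C[C:3](C)=[CH:9]c1ccccc1Cl>>C[C:3]1(C)[O:8][N:7]=[C:5](Br)[C@H:9]1c1ccccc1Cl`, in which C5-C9 forms and O8-C3 forms. The other is the methyl-bearing carbon at carbon path, `Br[C:5]#[N+:7][O-:8].C[C:3](C)=[CH:9]c1ccccc1Cl>>C[C:3]1(C)[C:5](Br)=[N:7][O:8][C@@H:9]1c1ccccc1Cl`, in which C5-C3 forms and O8-C9 forms. On both paths the triple bond C5-N7 becomes a double bond and the double bond C3-C9 drops to a single bond. The products show the difference. In `C[C:3]1(C)[O:8][N:7]=[C:5](Br)[C@H:9]1c1ccccc1Cl` the carbon with the two methyl groups is bonded to the ring oxygen, and the carbon with the chlorophenyl ring is bonded to the carbon that keeps the bromine. In `C[C:3]1(C)[C:5](Br)=[N:7][O:8][C@@H:9]1c1ccccc1Cl` these partners are exchanged: C3 is bonded to C5, and C9 is bonded to O8. Both products keep the bromine on C5, both have N7 double-bonded to C5 and singly bonded to O8, and in both C9 is the one ring carbon with a hydrogen.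

For tracing the new bonds, the bond orders are of Wiberg's kind, in the IAO basis, at B3LYP-D3(BJ)/def2-SVP. Three questions stand open. How far have the new bonds come at each transition state? How high is each barrier? And how do the two reaction energies compare?

The reacting atoms form a ring of five atoms at each transition state. With C5 approaching C9 and O8 approaching C3, the optimised structure has C5-C9 at 2.26 Å and O8-C3 at 2.44 Å at the transition state of the methyl-bearing carbon at oxygen path. C5-C9 has covered 26% of the way to its product bond order, and O8-C3 has covered 19% of the way to its product bond order. In the rival pairing, C5 approaches C3 and O8 approaches C9. The optimised structure of this pairing has C5-C3 at 2.28 Å and O8-C9 at 2.44 Å at the transition state of the methyl-bearing carbon at carbon path. C5-C3 has covered 26% of the way to its product bond order, and O8-C9 has covered 19% of the way to its product bond order. Where do these two saddle points stand along their paths? The transition state is early in both paths.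

The next question concerns height. Unless the sentence names something else, read every energy as electronic energy at ωB97M-V/def2-TZVP on geometries from B3LYP-D3(BJ)/def2-SVP in the gas phase and every barrier as measured from the separated molecules. Setting the two saddle points side by side, going from the methyl-bearing carbon at carbon path to the methyl-bearing carbon at oxygen path lowers the barrier in electronic energy above the separated molecules at ωB97M-V/def2-TZVP//B3LYP-D3(BJ)/def2-SVP in the gas phase by 3.5 kcal/mol, from 12.8 kcal/mol to 9.3 kcal/mol. For the fork set out at the start, the methyl-bearing carbon at oxygen path is favoured over the methyl-bearing carbon at carbon path, of the paths computed.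

The two products come next. Both rings contain one oxygen, one nitrogen and three carbons, and they differ in how C3 and C9 are attached. For these two products, the reaction energy in electronic energy between the separate, relaxed molecules of the two sides at ωB97M-V/def2-TZVP//B3LYP-D3(BJ)/def2-SVP in the gas phase on the methyl-bearing carbon at oxygen path, -61.1 kcal/mol, is lower than that on the methyl-bearing carbon at carbon path, -58.4 kcal/mol. Returning to the saddle points, the barrier in electronic energy above the separated molecules at B3LYP-D3(BJ)/def2-SVP in the gas phase on the methyl-bearing carbon at oxygen path, 4.0 kcal/mol, is lower than that on the methyl-bearing carbon at carbon path, 6.8 kcal/mol.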